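Which bonds have to be made and broken in `C[C:1]([O:7][CH2:9][C:8](c1ccccc1Cl)=[CH2:5])=[S:2]>>C[C:1](=[O:7])[S:2][CH2:5][C:8](c1ccccc1Cl)=[CH2:9]`? S2-C5 forms and O7-C9 breaks.

As drawn, from left to right, this step is a [3,3] rearrangement of an O-allylic thiono compound to the S-allylic thiolo compound, drawn as one step.

What is the molecule on the left, `[CH2:5]=[C:8]([CH2:9][O:7][C:1](C)=[S:2])c1ccccc1Cl`? C1 is a thiocarbonyl carbon, double-bonded to S2 and single-bonded to O7. O7 is bonded to the methylene carbon C9, C9 is bonded to C8, and C8 carries a double bond to the terminal methylene carbon C5.

What is the molecule on the right, `[CH2:9]=[C:8]([CH2:5][S:2][C:1](C)=[O:7])c1ccccc1Cl`? C1 is a carbonyl carbon here: C1-O7 rises to a double bond and S2-C1 drops to a single bond. S2 is the link between C1 and the methylene carbon C5. C9-C8 rises to a double bond and C8-C5 drops to a single bond, and C9 is the terminal methylene carbon of this molecule.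

What sits at the reacting atoms beyond these bonds? C1 bears a methyl group. C8 bears a benzene ring, and the ring carbon next to the point of attachment carries a chlorine atom. C5 and C9 each bear two hydrogens.

Only the level of the energy changes: the geometries are those of B3LYP-D3(BJ)/def2-SVP; electronic energies in the gas phase are used throughout; reaction energies are differences between the reactant and the product, each at its lowest located minimum.

The reaction energy of this step is -11.6 kcal/mol at M06-2X/def2-TZVP, -13.3 kcal/mol at ωB97M-V/def2-TZVP; that is a shift of -1.7 kcal/mol.

For this class (344 counted steps), the same change of level shifts the reaction energy by -1.4 kcal/mol in the median, by -1.8 kcal/mol to -1.1 kcal/mol in eight of ten; among those counted, this step lies inside that span.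

For a further step in this class, the estimate of the reaction energy at ωB97M-V/def2-TZVP is the value at M06-2X/def2-TZVP less 1.4 kcal/mol; the margin is 0.4 kcal/mol, that span's farthest reach from its median; what the margin covers is the shift's spread among the counted steps, not the error of either level.

This step by the rule: -11.6 kcal/mol less 1.4 kcal/mol comes to -13.0 kcal/mol, against -13.3 kcal/mol at ωB97M-V/def2-TZVP; the difference, 0.3 kcal/mol, is inside the margin.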